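In `[N-:7]=[N+:4]=[O:2].Clc1ccc(C[C:5]#[CH:1])cc1>>Clc1ccc(C[c:5]2[n:7][n:4][o:2][cH:1]2)cc1`, the alkyne end C1 carries one hydrogen, and its neighbour C5 carries a methylene group that links it to a benzene ring with a chlorine para to that methylene. The step drawn here, read from left to right, is a 1,3-dipolar cycloaddition of nitrous oxide to an alkyne. In nitrous oxide as drawn, the central nitrogen N4 has a formal positive charge and is doubly bound to both ends: the terminal oxygen O2 and the terminal nitrogen N7, which has a formal negative charge. Two bonds form: O2-C1 joins the oxygen end to the carbon with the hydrogen, and N7-C5 joins the nitrogen end to the carbon with the methylene group. The product is a five-membered ring of O2, N4, N7, C5 and C1, in that order, drawn with no formal charge. C1-C5, a triple bond in the alkyne, is a ring bond in this product, and O2-N4 and N4-N7, the two double bonds of nitrous oxide, are ring bonds as well.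

No structure was relaxed in a solvent model: each such model acts on the gas-phase geometries as they are; every barrier is taken from the separated molecules; the level is B3LYP-D3(BJ)/def2-SVP throughout, and the kind of energy is electronic. In the gas phase this step's barrier is 23.6 kcal/mol; in a conductor-like polarizable continuum model of acetonitrile it is 25.1 kcal/mol, a shift of +1.5 kcal/mol with the change of medium. In the class as counted, 99 steps, a median shift of +1.7 kcal/mol is found, and a span of +1.3 kcal/mol to +2.3 kcal/mol for eight of ten; this step, itself counted, lies within that span. Turning to a further step of this class, its barrier in the gas phase plus 1.7 kcal/mol stands for the one in the conductor-like model of acetonitrile; the margin on that is 0.6 kcal/mol, the span's greatest distance from the median; the margin is on the shift alone, not on how true the continuum model is. Worked through for this step, 23.6 kcal/mol plus 1.7 kcal/mol equals 25.3 kcal/mol; the calculation in the conductor-like model of acetonitrile gives 25.1 kcal/mol, and that leaves 0.2 kcal/mol, inside the margin; with nothing added the gap would be 1.5 kcal/mol.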